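Bonds to account for in `C=C/[CH:9]=[N+:2](/C)[O-:6].CC[C:5](C)=[CH2:4]>>C=C[C@H:9]1[N:2](C)[O:6][CH2:4][C@@:5]1(C)CC`: C9-C5 and O6-C4 are the two that form. C9-N2 drops to a single bond, and C5-C4 drops to a single bond.

The step drawn here, read from left to right, is a 1,3-dipolar cycloaddition of a nitrone to an alkene.

Reading the two sides: C9 carries the vinyl group and one hydrogen, and N2 carries a methyl group and O6. C4 is the methylene end of the alkene, and its partner C5 bears a methyl group and an ethyl group. In the product, N2, O6, C4, C5 and C9 make a five-membered ring. C5 keeps both of its groups, and C9 keeps the vinyl group.

The geometries come from B3LYP-D3(BJ)/def2-SVP in gas phase. The saddle point and the minima on both sides were optimised there, and each other level in these notes is a single point on those geometries. At the saddle point the reacting atoms form a ring of five atoms, and the arrangement is endo, with methyl as the reference group on the alkene.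

Open questions for later me: how high is the barrier at the geometry's own level, what is the reaction energy there, and how far do the two numbers differ at the other levels?

Convention for these notes: unless the sentence names something else, read every energy as electronic energy at B3LYP-D3(BJ)/def2-SVP in the gas phase and every barrier as measured from the separated molecules.

Starting at home, the calculation gives a barrier of 16.9 kcal/mol at B3LYP-D3(BJ)/def2-SVP in the gas phase, in electronic energy, above the separated molecules. The step as a whole comes out with a reaction energy of -20.2 kcal/mol at B3LYP-D3(BJ)/def2-SVP in the gas phase, in electronic energy, between the separate, relaxed molecules of the two sides.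

Now keep the geometries and take B3LYP/def2-SVP as the single point. What happens to the two numbers here? The saddle point stands at a barrier of 27.4 kcal/mol at B3LYP/def2-SVP//B3LYP-D3(BJ)/def2-SVP in the gas phase, in electronic energy, above the separated molecules. For the whole step, this single point has a reaction energy of -10.3 kcal/mol at B3LYP/def2-SVP//B3LYP-D3(BJ)/def2-SVP in the gas phase, in electronic energy, between the separate, relaxed molecules of the two sides. How large is the shift in the barrier? With B3LYP-D3(BJ)/def2-SVP as the reference, B3LYP/def2-SVP//B3LYP-D3(BJ)/def2-SVP gives a barrier, counted from the separated molecules, that is 10.5 kcal/mol higher, in electronic energy in the gas phase.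

One more single point remains, again on the same geometries. Same two questions. The saddle point now comes with a barrier of 22.6 kcal/mol at B3LYP-D3(BJ)/def2-TZVP//B3LYP-D3(BJ)/def2-SVP in the gas phase, in electronic energy, above the separated molecules. The whole step carries a reaction energy of -12.5 kcal/mol at B3LYP-D3(BJ)/def2-TZVP//B3LYP-D3(BJ)/def2-SVP in the gas phase, in electronic energy, between the separate, relaxed molecules of the two sides. And the shift in the barrier for this pair of levels? With B3LYP-D3(BJ)/def2-SVP as the reference, B3LYP-D3(BJ)/def2-TZVP//B3LYP-D3(BJ)/def2-SVP gives a barrier, counted from the separated molecules, that is 5.7 kcal/mol higher, in electronic energy in the gas phase. Outside that comparison, ωB97M-V/def2-TZVP, which benchmarks usually find more accurate, gives this step a barrier of 21.6 kcal/mol and a reaction energy of -25.9 kcal/mol on the same geometries.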